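In `OC[C:3]([CH2:6][CH2:2][CH:7]=[CH2:5])=[CH2:9]>>OC[C:3](=[CH2:6])[CH2:9][CH2:5][CH:7]=[CH2:2]`, C5-C9 forms and C2-C6 breaks. The step drawn here, read from left to right, is a Cope rearrangement.

What is the reactant? It is a primary alcohol with a row of six carbons, running C9, C3, C6, C2, C7, C5. A double bond stands at each end of the row: one joins C9 and C3, the other joins C7 and C5. C6 and C2 are methylene carbons in the middle of the row, joined by a single bond.

What sits at the reacting atoms? C3 bears the hydroxymethyl group, the one substituent on the row. C9 and C5 are terminal methylene carbons, C7 bears one hydrogen, and C6 and C2 bear two hydrogens each.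

Which bonds change? C5-C9 forms between the two ends of the row. C2-C6 breaks in its middle. C7-C2 rises to a double bond, and C6-C3 rises to a double bond. C5-C7 drops to a single bond, and C3-C9 drops to a single bond. No hydrogen changes its carbon, and the hydroxymethyl group stays on C3.

What shape do the reacting atoms take at the saddle point? There C9, C3, C6, C2, C7 and C5 form a ring of six atoms, a chair.

What is new in the product? The new C5-C9 bond now stands in the middle of the chain, C3 carries C6 as its terminal methylene, and C7 carries C2 as its terminal methylene. Stripped of its labels, the product is written exactly as the reactant.

Geometries from B3LYP-D3(BJ)/def2-SVP; on them electronic energies in the gas phase, barriers from the reactant at its lowest located minimum. At M06-2X/def2-TZVP this step's barrier is 35.7 kcal/mol, at ωB97M-V/def2-TZVP 37.7 kcal/mol: a move by +2.0 kcal/mol. In its class, 506 steps computed alike, the same change comes to +2.2 kcal/mol in the median and to between +1.8 kcal/mol and +2.8 kcal/mol in eight of ten: this step lies inside that span. In eight of ten or more of these steps the class's median, added to the barrier at M06-2X/def2-TZVP, gave the barrier at ωB97M-V/def2-TZVP to within 0.6 kcal/mol: on a next step of the class computed alike allow for that much. Tried on this step: 37.9 kcal/mol expected, 37.7 kcal/mol found at ωB97M-V/def2-TZVP: off by 0.2 kcal/mol, inside the allowance.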